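What sits on the reacting atoms? The drawing has to answer that first: `CN(Cc1c2c([n:9]cc(c2)OC)n(c1)Cc1ccccc1)C.c1cc([CH2:3][Br:1])ccc1F>>c1c(ccc(c1)F)[CH2:3][n+:9]1c2n(cc(c2cc(c1)OC)CN(C)C)Cc1ccccc1.[Br-:1]`. N9 is a ring nitrogen of the substrate. One ring carbon beside N9 also carries the ring nitrogen that bears the benzyl group, and the other carbon beside N9 adjoins the carbon bearing the methoxy group. C3 is the methylene carbon of the fluorobenzyl bromide, and it carries Br1 and the fluorinated ring. Which bonds change? N9-C3 forms and C3-Br1 breaks. In the product N9 carries a formal positive charge and Br1 is bromide.

In kind, the step is a substitution of halide by a pyridine-type ring nitrogen.

What could be argued from these structures alone? The forecaster reasoned that two neutral molecules would become an ion pair. It reasoned that N9 should be a fairly strong nucleophile because the neighbouring ring nitrogen would donate electron density through the ring. It thought that the benzylic carbon should be a good electrophile and that bromide should be a good leaving group. The benzyl group beside N9 was thought to cost some energy and to favour a longer forming bond. The forecaster assumed that joining two molecules would add a free-energy cost on top of the electronic barrier. It pictured a carbon-bromine bond stretched beyond its normal length at the saddle point. The forecaster expected the forming bond to be longer than a finished bond.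

All of that needs testing against numbers. For the two bonds on either side, the computation yields a C3-Br1 distance of 1.96 Å at the start of the path and N9-C3 at 1.49 Å in the path's last minimum. How long are they at the saddle point? The optimised structure shows lengths of 1.99 Å for N9-C3 and 2.60 Å for C3-Br1 in the transition state. The forecast of 2.10 Å for N9-C3 proved 0.11 Å too long. For the bond to bromine, the forecast of 2.55 Å for C3-Br1 turned out 0.05 Å too short.

How much bonding do those lengths stand for? GFN2-xTB provided charges and Wiberg bond orders. The same structure carries N9-C3 with a bond order of 0.35 in the transition state and C3-Br1 with a bond order of 0.43.

How high is the climb, the one thing no drawing can show?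

A neural network potential named OrbMol v2 provided both geometries and energies. Barriers start from the isolated molecules, as gas-phase free energy (Grimme's treatment of low modes, at 298 K and 1 atm), unless noted. The climb comes out as a 35.7 kcal/mol barrier. The blind guess of 27.0 kcal/mol for the barrier proved 8.7 kcal/mol too low. One starting conformer stands behind the barrier. The potential approximates ωB97M-V with def2-TZVPD.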